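In `COc1ccc([CH:6]=[N+:8]=[N-:3])cc1.FC(F)(F)[C:2]#[CH:9]>>COc1ccc([C@@H:6]2[N:8]=[N:3][C:2](C(F)(F)F)=[CH:9]2)cc1` the bonds to be made are C6-C9 and N3-C2, and none is broken outright. The step drawn here, read from left to right, is a 1,3-dipolar cycloaddition of a diazo compound to an alkyne. The diazo compound `COc1ccc([CH:6]=[N+:8]=[N-:3])cc1` carries the three-atom chain C6, N8, N3, joined by two double bonds as drawn. C6 is a carbon bearing one hydrogen and a benzene ring, and that ring has a methoxy group para to C6. N8 is the central nitrogen, with the formal positive charge, and N3 is the terminal nitrogen, with the formal negative charge. The alkyne `[CH:9]#[C:2]C(F)(F)F` is a terminal one: C9 bears a hydrogen, C2 bears the trifluoromethyl group, and a triple bond joins the two carbons. The diazo carbon C6 bonds to C9, the alkyne carbon with the hydrogen, and the terminal nitrogen N3 bonds to C2, the alkyne carbon with the trifluoromethyl group. C6-N8 drops to a single bond. C9-C2 drops to a double bond. N8-N3 is drawn as a double bond on both sides of the arrow. At the saddle point the reacting atoms form a ring of five atoms. The product `COc1ccc([C@H:6]2[CH:9]=[C:2](C(F)(F)F)[N:3]=[N:8]2)cc1` holds a new five-membered ring and carries no formal charges as drawn. In that ring C6 is a stereocentre, bearing its hydrogen, the benzene ring, N8 and C9. On geometries from B3LYP-D3(BJ)/def2-SVP throughout: electronic energies in the gas phase, with barriers from the separated molecules. From B3LYP-D3(BJ)/def2-SVP to B3LYP-D3(BJ)/def2-TZVP this step's barrier goes from 7.3 kcal/mol to 9.2 kcal/mol: by +1.9 kcal/mol. Among the 226 steps of its class computed alike the median move is +2.8 kcal/mol; between +1.8 kcal/mol and +4.6 kcal/mol lie eight of ten: this step lies inside that span. What to allow for on a next step of this class computed alike: 1.8 kcal/mol around the barrier at B3LYP-D3(BJ)/def2-SVP with the class's median added, as in eight of ten or more of these steps. For this step the sum is 10.1 kcal/mol and the barrier at B3LYP-D3(BJ)/def2-TZVP 9.2 kcal/mol: 0.9 kcal/mol apart, within the allowance.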